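Start with the groups that sit on and next to the reacting atoms in `C[C:9](/[CH:2]=[C:1](/c1ccc(Br)cc1)[CH:6]=[CH2:4])=[C:8]=O>>C[C:9]1=[CH:2][C:1](c2ccc(Br)cc2)=[CH:6][CH2:4][C:8]1=O`.

As drawn, from left to right, this step is a six-electron ring closure of a dienylketene to a cyclohexa-2,4-dienone.

The starting material `[CH2:4]=[CH:6]/[C:1](=[CH:2]\[C:9](C)=[C:8]=O)c1ccc(Br)cc1` is one open chain of six carbons, running C8, C9, C2, C1, C6, C4. At one end stands the ketene: C8 carries the oxygen by a double bond, bears no hydrogen, and is doubly bonded to C9 as well. C9 carries a methyl group. C2 carries one hydrogen and is doubly bonded to C1. C1 sits in the middle of the diene and carries the aryl ring, a phenyl ring with bromine para to the point of attachment. C6 carries one hydrogen and is doubly bonded to C4. C4 is the far end of the chain, a methylene end with two hydrogens.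

Now read across the arrow. The two ends of the chain meet: C8-C4 forms, and that is the one new bond between atoms that were apart. The other five changes lie along the chain. C9-C2 rises to a double bond. C1-C6 rises to a double bond. C8-C9 drops to a single bond. C2-C1 drops to a single bond. C6-C4 drops to a single bond. The bromine, the aryl ring and the methyl group have no bond on that list. No atom comes or goes, so the two sides of the arrow are isomers.

The product `C[C:9]1=[CH:2][C:1](c2ccc(Br)cc2)=[CH:6][CH2:4][C:8]1=O` is new in having a six-membered carbon ring, in which C8 now bears the oxygen as a ring ketone and C4 is a ring methylene bonded to C8.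

Electronic energies in the gas phase, barriers from the minimum at the reactant end of the path; both levels on geometries from B3LYP-D3(BJ)/def2-SVP.

This step's barrier is 6.4 kcal/mol at B3LYP-D3(BJ)/def2-SVP and 7.3 kcal/mol at B3LYP-D3(BJ)/def2-TZVP: it moves by +0.9 kcal/mol.

That move has a median of +1.0 kcal/mol in its class (44 steps computed alike) and runs from +0.9 kcal/mol to +1.2 kcal/mol in eight of ten: this step lies at the lower edge of that span.

For a next step of this class computed alike: add the class's median to the barrier at B3LYP-D3(BJ)/def2-SVP and allow for 0.2 kcal/mol: so near the sum came to the barrier at B3LYP-D3(BJ)/def2-TZVP in eight of ten or more of these steps.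

On this step itself 6.4 kcal/mol with the median added gives 7.4 kcal/mol, 0.1 kcal/mol from the 7.3 kcal/mol at B3LYP-D3(BJ)/def2-TZVP: within that allowance.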